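Let us read the two molecules before anything else. The first is `Br[c:6]1[cH:8][cH:7]o[cH:2]1`, a furan. Its ring oxygen is bonded to C2 and to C7, and those two carbons are the ends that will make new bonds. Bromine sits on C6, the direct neighbour of C2. C8 carries a hydrogen and is the neighbour of C7. What about the partner? It is a quinone with one fluorine, and it offers two double bonds. Drawn as `O=C1C=C(F)C(=O)[CH:11]=[CH:3]1`, you see C11 and C3, each with one hydrogen and each next to a carbonyl group; the carbonyl beside C11 is the one that also touches the fluorinated carbon. Drawn as `O=C1C=CC(=O)[CH:9]=[C:4]1F`, the same molecule shows its other double bond: C4 carries the fluorine, C9 a hydrogen, and again a carbonyl group stands beside each.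

How many ways can the two meet? Eight, and in each one two carbon-carbon bonds form while the reacting atoms make a ring of six atoms at the transition state. On path 4, which is exo, C7-C11 and C2-C3 form. On path 1, endo, C7-C3 and C2-C11 form. Path 5, endo, goes to the fluorinated double bond: C7-C4 and C2-C9 form. On path 7, endo, C7-C9 and C2-C4 form. Path 8 is the exo version of path 7, path 2 the exo version of path 1, path 3 the endo version of path 4, and path 6 the exo version of path 5.

What would you expect from the structures alone? The forecaster reasoned that the choice of quinone double bond would count for most. It reasoned that fluorine would feed lone-pair density into its double bond and blunt its electrophilicity, and that a quaternary fluorinated carbon would have to be made. Path 1, path 2, path 3 and path 4 should therefore lie below the other four. Next, it reasoned that an endo approach would gain from overlap of the furan pi system with the carbonyl groups, so each endo path should lie below its exo partner. Last, the forecaster thought that bromine on C6 would make C2 the more nucleophilic end, and that C2 would pair best with C11 on the plain double bond and with C9 on the fluorinated one.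

What follows is electronic energy at ωB97M-V/def2-TZVP on geometries from B3LYP-D3(BJ)/def2-SVP in the gas phase wherever nothing else is named, with each barrier counted from the separated molecules. On the ranking of the eight: the blind forecast that the barriers would rise in the order path 1, path 2, path 3, path 4, path 5, path 6, path 7 and path 8 does not hold: in rising order of the barrier in electronic energy above the separated molecules at ωB97M-V/def2-TZVP//B3LYP-D3(BJ)/def2-SVP in the gas phase: path 1, 12.9 kcal/mol, and path 3, 13.0 kcal/mol, about the same; path 2, 14.1 kcal/mol, and path 4, 14.2 kcal/mol, about the same; path 7, 16.5 kcal/mol, and path 5, 16.7 kcal/mol, and path 6, 17.0 kcal/mol, and path 8, 17.3 kcal/mol, about the same.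

Now follow each path to its transition state. One note on terms: bond orders are Wiberg bond orders in the IAO basis, at B3LYP-D3(BJ)/def2-SVP. Begin with path 4, where C7-C11 at the transition state of path 4, 2.24 Å, is longer than C2-C3, 1.97 Å. There C7-C11 has covered 39% of the way to its product bond order at the transition state of path 4, and C2-C3 has covered 55% of the way to its product bond order. On to path 1: C7-C3 at the transition state of path 1, 2.04 Å, is shorter than C2-C11, 2.11 Å, and at the transition state of path 1, C7-C3 and C2-C11 are about equally far along. What happens on the fluorinated double bond? In the optimised structure, C7-C4 at the transition state of path 5, 2.05 Å, and C2-C9, 2.07 Å, are about the same, and C2-C9 and C7-C4 are about equally far along at the transition state of path 5. On path 7, C7-C9 at the transition state of path 7, 2.07 Å, and C2-C4, 2.05 Å, are about the same; C7-C9 and C2-C4 are about equally far along at the transition state of path 7. On path 8, exo, C7-C9 at the transition state of path 8, 2.05 Å, is shorter than C2-C4, 2.11 Å, while at the transition state of path 8, C7-C9 and C2-C4 are about equally far along. Back on the double bond that bears hydrogens, C7-C3 at the transition state of path 2, 2.09 Å, and C2-C11, 2.08 Å, are about the same, and C2-C11 and C7-C3 are about equally far along at the transition state of path 2. For path 3 the calculation finds that C7-C11 at the transition state of path 3, 2.13 Å, is longer than C2-C3, 2.03 Å. You also read that C7-C11 has covered 45% of the way to its product bond order at the transition state of path 3 and that C2-C3 has covered 52% of the way to its product bond order. That leaves path 6, in which C2-C9 at the transition state of path 6, 1.94 Å, is shorter than C7-C4, 2.27 Å. There C7-C4 has covered 37% of the way to its product bond order at the transition state of path 6, and C2-C9 has covered 56% of the way to its product bond order. And where along the way do these saddle points lie? Here the transition state is central in all eight paths.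

How wide is the field? The series has a range of 4.4 kcal/mol between the lowest and the highest value of the barrier in electronic energy above the separated molecules at ωB97M-V/def2-TZVP//B3LYP-D3(BJ)/def2-SVP in the gas phase in the series. For the two endo paths on the hydrogen-bearing double bond, the barrier in electronic energy above the separated molecules at ωB97M-V/def2-TZVP//B3LYP-D3(BJ)/def2-SVP in the gas phase of path 3 and that of path 1 lie 0.1 kcal/mol apart, which counts as about the same. Path 1 and path 3 lie too close to name a winner. Move to the exo partner, and the barrier in electronic energy above the separated molecules at ωB97M-V/def2-TZVP//B3LYP-D3(BJ)/def2-SVP in the gas phase of path 2 lies 1.2 kcal/mol above that of path 1. Move to the fluorinated double bond, and the barrier in electronic energy above the separated molecules at ωB97M-V/def2-TZVP//B3LYP-D3(BJ)/def2-SVP in the gas phase of path 5 lies 3.8 kcal/mol above that of path 1.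

Turn to the product sides: in rising order of the reaction energy in electronic energy between the separate, relaxed molecules of the two sides at ωB97M-V/def2-TZVP//B3LYP-D3(BJ)/def2-SVP in the gas phase: path 1, -14.8 kcal/mol, and path 3, -14.8 kcal/mol, and path 2, -14.7 kcal/mol, and path 4, -14.7 kcal/mol, about the same; path 5, -12.7 kcal/mol, and path 6, -12.7 kcal/mol, and path 7, -12.4 kcal/mol, and path 8, -12.0 kcal/mol, about the same. Does the reaction energy go along with the barrier here? Among the eight paths, in every pair that differs in both, the lower barrier in electronic energy above the separated molecules at ωB97M-V/def2-TZVP//B3LYP-D3(BJ)/def2-SVP in the gas phase goes with the lower reaction energy between the separate, relaxed molecules of the two sides; in four further pairs the barrier differs though the reaction energy does not.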